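Let us start from the drawing, `C[Si](C)(C)Oc1cccc(-[c:8]2[n:4][s:9][c:2](=O)[o:7]2)c1>>C[Si](C)(C)Oc1cccc([C:8]#[N+:4][S-:9])c1.O=[C:2]=[O:7]`, and look at what sits on the reacting atoms. The reactant carries a five-membered ring made of two carbons, a nitrogen, a sulfur and an oxygen. C8 bears a benzene ring, and that benzene ring carries a trimethylsilyloxy group meta to the point of attachment. In the five-membered ring, C8 has N4 and O7 as its neighbours. C2 bears a carbonyl oxygen outside the ring, and its neighbours inside the ring are O7 and S9. S9 stands between C2 and N4.

Now we go through the bonds on the board. Two bonds break, C8-O7 and S9-C2. On the right-hand side, C2-O7 gains double-bond character, and C2 stands alone with its two oxygens. C8 and N4 are drawn with a triple bond, with a formal positive charge on N4 and a formal negative charge on S9. The silyl ether and the benzene ring are drawn alike on both sides.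

The step drawn here, read from left to right, is a loss of carbon dioxide from a 1,3,4-oxathiazol-2-one to a nitrile sulfide.

How high is the saddle point between these two sides? And how far does that number differ from one level to another? We have one set of geometries to work with: the saddle point and the minima on both sides are optimised at B3LYP-D3(BJ)/def2-SVP, and each other level is a single point on those geometries. One convention comes before any number: energies are given in electronic energy at B3LYP-D3(BJ)/def2-SVP in the gas phase, unless something else is named, and a barrier is counted from the reactant at its lowest located minimum.

We take the shifts before the barriers, and we begin with the same functional and another basis set. In the calculation, going from B3LYP-D3(BJ)/def2-SVP to B3LYP-D3(BJ)/6-31G(d)//B3LYP-D3(BJ)/def2-SVP, in electronic energy in the gas phase, moves the barrier, counted from the reactant at its lowest located minimum, by 0.5 kcal/mol, which counts as about the same.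

Next on the board is another name altogether. Here, going from B3LYP-D3(BJ)/def2-SVP to M06-2X/def2-TZVP//B3LYP-D3(BJ)/def2-SVP, in electronic energy in the gas phase, raises the barrier, counted from the reactant at its lowest located minimum, by 6.6 kcal/mol.

One name remains for this saddle point. The calculation has it that going from B3LYP-D3(BJ)/def2-SVP to ωB97X-D/def2-TZVP//B3LYP-D3(BJ)/def2-SVP, in electronic energy in the gas phase, raises the barrier, counted from the reactant at its lowest located minimum, by 6.8 kcal/mol.

Now we write the barriers themselves beside those names, with the geometry's own level at the head of the list. For our five-membered ring and its two breaking bonds, on the geometries optimised at B3LYP-D3(BJ)/def2-SVP, the saddle point's and those of the minima on both sides, the barrier in electronic energy above the reactant at its lowest located minimum in the gas phase comes to 32.6 kcal/mol at B3LYP-D3(BJ)/def2-SVP, 33.0 kcal/mol at B3LYP-D3(BJ)/6-31G(d), 39.2 kcal/mol at M06-2X/def2-TZVP and 39.4 kcal/mol at ωB97X-D/def2-TZVP.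

That leaves the right-hand side of the board, with the nitrile sulfide and carbon dioxide apart from each other. For the whole step, the calculation gives a 15.0 kcal/mol reaction energy in electronic energy between the separate, relaxed molecules of the two sides at B3LYP-D3(BJ)/def2-SVP in the gas phase. Beside it we write a 15.4 kcal/mol reaction energy in electronic energy between the separate, relaxed molecules of the two sides at B3LYP-D3(BJ)/6-31G(d)//B3LYP-D3(BJ)/def2-SVP in the gas phase. Then comes a 17.4 kcal/mol reaction energy in electronic energy between the separate, relaxed molecules of the two sides at M06-2X/def2-TZVP//B3LYP-D3(BJ)/def2-SVP in the gas phase. The final entry on the board is a 17.0 kcal/mol reaction energy in electronic energy between the separate, relaxed molecules of the two sides at ωB97X-D/def2-TZVP//B3LYP-D3(BJ)/def2-SVP in the gas phase.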